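In `COC(=O)C[n:4]1[n:5][n:3][c:1](C)[n:2]1>>COC(=O)C[N-:4][N+:2]#[C:1]C.[N:5]#[N:3]`, two bonds have to be broken, C1-N3 and N4-N5, and no pair of atoms that lie apart in the reactant has to be joined. The step drawn here, read from left to right, is a loss of dinitrogen from a 2,5-disubstituted tetrazole to a nitrile imine. The reactant, `COC(=O)C[n:4]1[n:5][n:3][c:1](C)[n:2]1`, is a five-membered ring of four nitrogen atoms and one carbon atom, and it carries no formal charge as drawn. Read round the ring from the substituted nitrogen, the atoms run N4, N5, N3, C1, N2, and N2 closes the ring back onto N4. C1, the one ring carbon, bears a methyl group. N4 bears a methylene group, and this methylene carbon stands between N4 and the carbonyl carbon of a methyl ester, which places the carbonyl carbon two bonds from N4. The three remaining ring atoms, N5, N3 and N2, bear no substituent, and N2 is the neighbour of both substituted ring atoms. The atoms N5 and N3 are ring neighbours. C1-N3 ties N3 to the ring carbon, and N4-N5 ties N5 to the substituted nitrogen. With both of these bonds gone, the ring is open and the pair leaves as dinitrogen, `[N:5]#[N:3]`, drawn with a triple bond between N5 and N3. The remaining fragment is the open chain `COC(=O)C[N-:4][N+:2]#[C:1]C`, in which C1-N2 is drawn as a triple bond, N2 bears a formal positive charge and N4 a formal negative charge. None of the bonds of the ester group is among those that change. Geometries from B3LYP-D3(BJ)/def2-SVP; on them electronic energies in the gas phase, barriers from the reactant at its lowest located minimum. 42.2 kcal/mol at B3LYP/def2-SVP, 41.8 kcal/mol at B3LYP-D3(BJ)/def2-SVP: this step's barrier moves by -0.4 kcal/mol between the two. In its class, 171 steps computed alike, the same change comes to -0.1 kcal/mol in the median and to between -0.6 kcal/mol and +0.2 kcal/mol in eight of ten: this step lies inside that span. The class's median move, -0.1 kcal/mol, is small: what counts on a next step of this class computed alike is the allowance: the barrier at B3LYP/def2-SVP with the median added came within 0.5 kcal/mol of the barrier at B3LYP-D3(BJ)/def2-SVP in eight of ten or more of these steps. This step's own sum, 42.1 kcal/mol, misses its barrier at B3LYP-D3(BJ)/def2-SVP by 0.3 kcal/mol: within the allowance; without the median added the miss is 0.4 kcal/mol; this step is itself among the 171 steps counted.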